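The question is how high the barrier of the step `C/[CH:5]=[S+:2]/[O-:6].O=C(c1ccco1)[CH:3]=[CH2:8]>>C[C@H:5]1[S:2][O:6][C@H:3](C(=O)c2ccco2)[CH2:8]1` stands, and how that number depends on what is counted.

In the sulfine, C5 carries a methyl group and a hydrogen and is double-bonded to S2. S2 bears the formal positive charge, and O6 on S2 bears the formal negative charge. In the ketone, C3 carries the carbonyl group, whose carbon is joined to a furan ring, and C8 is the methylene end of the double bond. C5-C8 and O6-C3 form, so a ring of five atoms closes. C5-S2 drops to a single bond, and C8-C3 drops to a single bond.

The step drawn here, read from left to right, is a 1,3-dipolar cycloaddition of a sulfine (a thiocarbonyl oxide) to an alkene.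

The forecaster reasoned that the ketone lowers the acceptor orbital of the alkene and polarizes it toward C8. That should lower the barrier relative to an unactivated alkene. The forecaster also expected a cost, since the sulfine must bend and lose its carbon-sulfur pi bond and some of its sulfur-oxygen bonding. The forecaster reasoned that two pi bonds are traded for two sigma bonds of which one is a strong carbon-carbon bond. The step should therefore run clearly downhill. The weak sulfur-oxygen bond left in the ring was expected to temper the gain, and the carbonyl should lose its conjugation with the alkene.

What follows is electronic energy at ωB97M-V/def2-TZVP on geometries from B3LYP-D3(BJ)/def2-SVP in the gas phase wherever nothing else is named, with each barrier counted from the separated molecules. The climb to the saddle point comes out as a barrier of 14.6 kcal/mol in electronic energy above the separated molecules at ωB97M-V/def2-TZVP//B3LYP-D3(BJ)/def2-SVP in the gas phase. The blind forecast of 16.0 kcal/mol for the barrier in electronic energy above the separated molecules at ωB97M-V/def2-TZVP//B3LYP-D3(BJ)/def2-SVP in the gas phase came out 1.4 kcal/mol too high, which counts as a hit.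

The other kinds of energy come next, one at a time. The zero-point term brings a barrier of 16.1 kcal/mol in electronic energy with zero-point energy above the separated molecules at ωB97M-V/def2-TZVP//B3LYP-D3(BJ)/def2-SVP in the gas phase. Enthalpy brings a barrier of 15.5 kcal/mol in enthalpy above the separated molecules at ωB97M-V/def2-TZVP//B3LYP-D3(BJ)/def2-SVP in the gas phase.

The free energy of activation is the free-energy difference between the saddle point and the state from which the count starts, the quantity that enters the rate constant. The harmonic treatment yields a barrier of 29.0 kcal/mol in free energy (harmonic, 1 atm) above the separated molecules at ωB97M-V/def2-TZVP//B3LYP-D3(BJ)/def2-SVP in the gas phase. Treating the low modes after Grimme yields a barrier of 29.7 kcal/mol in free energy (low modes after Grimme, 1 atm) above the separated molecules at ωB97M-V/def2-TZVP//B3LYP-D3(BJ)/def2-SVP in the gas phase. A change of standard state yields a barrier of 27.1 kcal/mol in free energy (harmonic, 1 M) above the separated molecules at ωB97M-V/def2-TZVP//B3LYP-D3(BJ)/def2-SVP in the gas phase. The same change applied to the Grimme treatment yields a barrier of 27.8 kcal/mol in free energy (low modes after Grimme, 1 M) above the separated molecules at ωB97M-V/def2-TZVP//B3LYP-D3(BJ)/def2-SVP in the gas phase.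

So far every barrier has started from the separated molecules. The minimum at the reactant end of the path is a starting point of its own. Counted from there, the calculation has a barrier of 21.0 kcal/mol in electronic energy above the complex of the two partners at ωB97M-V/def2-TZVP//B3LYP-D3(BJ)/def2-SVP in the gas phase. The harmonic treatment from that same start has a barrier of 23.6 kcal/mol in free energy (harmonic, 1 atm) above the complex of the two partners at ωB97M-V/def2-TZVP//B3LYP-D3(BJ)/def2-SVP in the gas phase. How far apart do the two starting points lie? Counted from the complex of the two partners the barrier in electronic energy at B3LYP-D3(BJ)/def2-SVP in the gas phase is 10.0 kcal/mol higher than counted from the separated molecules. Keep basis-set superposition in mind: with a double-zeta basis, partners that sit close use each other's basis functions, so the complex and the saddle point both come out a few kcal/mol too low relative to the separated molecules.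

The last question is where the step leads. The two sides show a -34.5 kcal/mol reaction energy in electronic energy between the separate, relaxed molecules of the two sides at ωB97M-V/def2-TZVP//B3LYP-D3(BJ)/def2-SVP in the gas phase. The blind forecast of -27.0 kcal/mol for the reaction energy in electronic energy between the separate, relaxed molecules of the two sides at ωB97M-V/def2-TZVP//B3LYP-D3(BJ)/def2-SVP in the gas phase came out 7.5 kcal/mol too high. The path itself has a -27.5 kcal/mol reaction energy in electronic energy between the minima at the two ends of the path at ωB97M-V/def2-TZVP//B3LYP-D3(BJ)/def2-SVP in the gas phase. The same two minima show a -32.4 kcal/mol reaction energy in electronic energy between the minima at the two ends of the path at B3LYP-D3(BJ)/def2-SVP in the gas phase.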